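I begin with what the forecaster could see. It could see the drawn structures, the bonds that change, the level and the medium. It could see no number of the calculation.

I write the step down: `COC(=O)[C:9]1=[CH:4][C@@H:7]2[C@@](C)(Br)C[C@H:5]1[O:1][C:3]2=O>>COC(=O)[C:9]1=[CH:5]C[C@](C)(Br)[CH:7]=[CH:4]1.O=[C:3]=[O:1]`

The step drawn here, read from left to right, is a retro-Diels-Alder loss of carbon dioxide from the bicyclic adduct of a 2-pyrone and an alkene.

I read the reactant. A six-membered carbocycle holds C9, C4, C7, the carbon bearing bromine and methyl, a methylene and C5. A lactone bridge joins C5 to C7 through O1 and C3. The ester group sits on C9. C4-C9 is the double bond of the carbocycle. Two bonds break: C7-C3 and C5-O1. C7-C4 rises to a double bond. C9-C5 rises to a double bond. C4-C9 drops to a single bond. O1-C3 rises to a double bond, and the bridge leaves as carbon dioxide.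

Now the forecaster's reasoning. The forecaster reasoned that the ester group would stay conjugated with the new diene and would ease the step modestly. It expected two sigma bonds breaking at once to keep the barrier up. The forecaster argued that C7-C3 would be the weaker bond, and it expected the new carbonyl at C3 to compensate the cleavage. That bond should stretch further at the transition state. The forecaster reasoned that C5-O1 would keep some bonding through the oxygen lone pairs, so it should stay shorter. The forecaster assumed an exothermic step, so the transition state should not be late. The forecaster pictured both bonds at a like stage of breaking, and it expected a central transition state.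

I turn to the calculation. The saddle point has a single imaginary frequency of 564i cm-1. The path has a single stage. C7-C3 makes up 66% of the stretching of the two breaking bonds in the imaginary mode, and C5-O1 makes up 34% of the stretching of the two breaking bonds in the imaginary mode.

I take the carbon-carbon bond of the bridge. The starting geometry has C7-C3 measuring 1.54 Å at the reactant end of the path. Then comes C7-C3 measuring 1.84 Å at the transition state. The forecast of 2.35 Å for C7-C3 came out 0.51 Å too long.

On to the carbon-oxygen bond. I find C5-O1 measuring 1.45 Å at the reactant end of the path. Then comes C5-O1 measuring 2.11 Å at the transition state. The forecast of 2.05 Å for C5-O1 came out 0.06 Å too short, which counts as a hit. The guess that C7-C3 would stretch further and C5-O1 would stay shorter does not hold.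

I need a measure of progress now. By bond order is meant the Wiberg bond order in the IAO basis, by charge the IAO charge, at B3LYP-D3(BJ)/def2-SVP. For the two breaking bonds I read C7-C3 with a bond order of 0.53 at the transition state and C5-O1 with a bond order of 0.30. Around the carbocycle I read C7-C4 with a bond order of 1.29, C9-C5 with a bond order of 1.35 and C4-C9 with a bond order of 1.39. In the leaving bridge I read O1-C3 with a bond order of 1.51. C7-C3 has made 42% of its change in bond order, and C5-O1 has made 67% of its change in bond order. These bonds are less alike in their stage of breaking than the forecaster pictured. The two breaking bonds have made 55% of their change in bond order on average. The blind forecast that the transition state would be central holds: the transition state is central.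

One question stays open: how high is the climb? Energies are given in electronic energy at ωB97M-V/def2-TZVP//B3LYP-D3(BJ)/def2-SVP in the gas phase, unless something else is named, and a barrier is counted from the minimum at the reactant end of the path. I settle the two ends of the path. The calculation has a -7.4 kcal/mol reaction energy in electronic energy between the minima at the two ends of the path at ωB97M-V/def2-TZVP//B3LYP-D3(BJ)/def2-SVP in the gas phase. Now the height of the saddle itself. With the saddle point and the minima on both sides kept as optimised at B3LYP-D3(BJ)/def2-SVP, the barrier in electronic energy above the minimum at the reactant end of the path in the gas phase comes to 32.1 kcal/mol at B3LYP-D3(BJ)/def2-SVP, 31.9 kcal/mol at B3LYP/6-31G(d), 38.7 kcal/mol at M06-2X/def2-TZVP, 37.2 kcal/mol at PBE0-D3(BJ)/def2-SVP and 38.3 kcal/mol at ωB97M-V/def2-TZVP. The blind forecast of 30.0 kcal/mol for the barrier in electronic energy above the minimum at the reactant end of the path at ωB97M-V/def2-TZVP//B3LYP-D3(BJ)/def2-SVP in the gas phase came out 8.3 kcal/mol too low.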